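`Br[c:2]1o[cH:3][cH:7][cH:5]1.N#C[CH:4]=[CH2:1]`

Let me start with the bonds. C2-C4 forms. C3-C1 forms. Those are the two new bonds. Now the furan `Br[c:2]1o[cH:3][cH:7][cH:5]1`. C2 carries the bromine and sits next to the ring oxygen. C3 sits on the oxygen's other side. C2-C5 drops to a single bond. C7-C3 drops to a single bond. C5-C7 rises to a double bond. Now the alkene `N#C[CH:4]=[CH2:1]`. C4 carries the cyano group, and C1 is the methylene end. C4-C1 drops to a single bond.

I check the product, `N#C[C@@H:4]1[C@@:2]2(Br)O[C@H:3]([CH:7]=[CH:5]2)[CH2:1]1`. The oxygen still bridges C2 and C3. The bromine stays on C2, and the cyano-bearing C4 is its neighbour. C1 links C4 to C3. Good.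

At the saddle point the reacting atoms C1, C4, C2, C5, C7 and C3 form a ring of six atoms, and the approach is endo. The saddle point and the minima on both sides were optimised at B3LYP-D3(BJ)/def2-SVP. Every other level is a single point on those geometries.

My questions are these. How high is the barrier at the level of the geometries? What does each other level give for it? How far does each stand from the starting value, and which way?

I need a convention before any energy: what follows is electronic energy at B3LYP-D3(BJ)/def2-SVP in the gas phase wherever nothing else is named, with each barrier counted from the separated molecules.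

The optimisation's own level comes at the start, with a barrier of 14.3 kcal/mol in electronic energy above the separated molecules at B3LYP-D3(BJ)/def2-SVP in the gas phase. The calculation then gives a barrier of 21.8 kcal/mol in electronic energy above the separated molecules at B3LYP/6-31G(d)//B3LYP-D3(BJ)/def2-SVP in the gas phase. I keep that basis set and move on to find a barrier of 15.0 kcal/mol in electronic energy above the separated molecules at M06-2X/6-31G(d)//B3LYP-D3(BJ)/def2-SVP in the gas phase. Next I take the two remaining levels by name. One yields a barrier of 18.2 kcal/mol in electronic energy above the separated molecules at ωB97M-V/def2-TZVP//B3LYP-D3(BJ)/def2-SVP in the gas phase. The other yields a barrier of 20.0 kcal/mol in electronic energy above the separated molecules at ωB97X-D/def2-TZVP//B3LYP-D3(BJ)/def2-SVP in the gas phase.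

Now the reaction energies, same order. I begin with a reaction energy of -12.3 kcal/mol in electronic energy between the separate, relaxed molecules of the two sides at B3LYP-D3(BJ)/def2-SVP in the gas phase. Then comes a reaction energy of -6.6 kcal/mol in electronic energy between the separate, relaxed molecules of the two sides at B3LYP/6-31G(d)//B3LYP-D3(BJ)/def2-SVP in the gas phase. After it stands a reaction energy of -18.9 kcal/mol in electronic energy between the separate, relaxed molecules of the two sides at M06-2X/6-31G(d)//B3LYP-D3(BJ)/def2-SVP in the gas phase. The fourth entry is a reaction energy of -17.3 kcal/mol in electronic energy between the separate, relaxed molecules of the two sides at ωB97M-V/def2-TZVP//B3LYP-D3(BJ)/def2-SVP in the gas phase. The fifth is a reaction energy of -14.0 kcal/mol in electronic energy between the separate, relaxed molecules of the two sides at ωB97X-D/def2-TZVP//B3LYP-D3(BJ)/def2-SVP in the gas phase.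

Now the shifts, same order again. Going from B3LYP-D3(BJ)/def2-SVP to B3LYP/6-31G(d)//B3LYP-D3(BJ)/def2-SVP, in electronic energy in the gas phase, raises the barrier, counted from the separated molecules, by 7.5 kcal/mol. Going from B3LYP-D3(BJ)/def2-SVP to M06-2X/6-31G(d)//B3LYP-D3(BJ)/def2-SVP, in electronic energy in the gas phase, moves the barrier, counted from the separated molecules, by 0.6 kcal/mol, which counts as about the same. Going from B3LYP-D3(BJ)/def2-SVP to ωB97M-V/def2-TZVP//B3LYP-D3(BJ)/def2-SVP, in electronic energy in the gas phase, raises the barrier, counted from the separated molecules, by 3.8 kcal/mol. Going from B3LYP-D3(BJ)/def2-SVP to ωB97X-D/def2-TZVP//B3LYP-D3(BJ)/def2-SVP, in electronic energy in the gas phase, raises the barrier, counted from the separated molecules, by 5.7 kcal/mol.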